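`O=[c:2]1[o:5][n:7][c:1](-[c:6]2ccccc2Cc2ccccc2)[o:9]1>>O=[C:2]=[O:5].c1ccc(Cc2cccc[c:6]2[N:7]=[C:1]=[O:9])cc1`

`O=[c:2]1[o:5][n:7][c:1](-[c:6]2ccccc2C(F)F)[o:9]1>>O=[C:2]=[O:5].FC(F)c1cccc[c:6]1[N:7]=[C:1]=[O:9]`

Read from left to right, both reactions drawn here are of one class: each is a loss of carbon dioxide from a dioxazolone to an isocyanate (the Lossen type).

What stays the same in both reactions is the ring and everything that happens to it. The benzyl member and the difluoromethyl member each start from a five-membered dioxazolone ring that carries a benzene ring. Going round the dioxazolone, C2 is the carbonyl carbon, bonded to O5 and O9; O5 is bonded to N7; N7 is double-bonded to C1; and C1 closes the ring through O9. C1 also holds the benzene ring, through C6. On the way to products, C6-C1, N7-O5 and C2-O9 break, and C6-N7 forms, which puts the benzene ring on nitrogen. C1-O9 rises to a double bond, as does O5-C2. C2 departs with O5 and its carbonyl oxygen as carbon dioxide, the one product common to both reactions. The other product is an isocyanate, with N7, C1 and O9 in a row on C6.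

The one change is the group on the benzene ring carbon next to C6. The benzyl member has a benzyl group there, a methylene carrying a phenyl ring. The difluoromethyl member has a difluoromethyl group, a carbon with one hydrogen and two fluorines. C6 gains one bond and loses another, so the group stands next to a reacting atom, on a carbon that has no bond made or broken. No bond inside the group forms or breaks, and it stays in its place on the isocyanate.

No structure is optimised anew in the solvent model: the geometries are the gas-phase ones; at 1.0 kcal/mol or less a gap counts as too close to call; the barriers are told in electronic energy, all of them at B3LYP-D3(BJ)/def2-SVP; either member's barrier starts from the reactant at its lowest located minimum.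

In the gas phase, the benzyl member has a barrier of 38.3 kcal/mol and the difluoromethyl member one of 40.1 kcal/mol, a gap of 1.8 kcal/mol with the benzyl member as the lower.

The benzyl member comes to a barrier of 37.1 kcal/mol in a conductor-like polarizable continuum model of acetonitrile, the difluoromethyl member to one of 39.9 kcal/mol; between the two lies a gap of 2.8 kcal/mol, the benzyl member being the lower.

With the change of medium the benzyl member's barrier moves by -1.2 kcal/mol and the difluoromethyl member's by -0.2 kcal/mol; the gap between the two, counted as the difluoromethyl member's barrier less the benzyl member's, changes from +1.8 kcal/mol to +2.8 kcal/mol, by 1.0 kcal/mol.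

With 269 pairs of 190 reactions of this class counted, the same change of medium moves a barrier by 0.7 kcal/mol in the median and a pair's gap by 0.4 kcal/mol, sizes without sign; eight of ten gaps move by 0.9 kcal/mol or less; 63 of the pairs have a gap that is called in the gas phase: in the conductor-like model of acetonitrile the order is kept in 51 of these, turned round in none and too close to call in 12; this pair is among those counted.

If a further pair of this class is in question, the gap in the gas phase carries over to the conductor-like model of acetonitrile as it is, within 0.9 kcal/mol in eight cases of ten; against a gap's 0.4 kcal/mol, a barrier's own median move is 0.7 kcal/mol: more, but not twice as much; how true the continuum model is lies outside these numbers.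

For this pair the gap's move is 1.0 kcal/mol: beyond the 0.9 kcal/mol of eight in ten; the pair's order holds: the benzyl member has the lower barrier in the gas phase and in the conductor-like model of acetonitrile.

How often such an estimate holds was counted on some computed cases of the class; for further cases it may hold less often.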